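The bonds that have to be made and broken are read from the step as drawn, `[CH:7]#[N+:2][S-:3].CC[C:6](C1CC1)=[O:9]>>CC[C@:6]1(C2CC2)[S:3][N:2]=[CH:7][O:9]1`. As drawn, from left to right, this step is a 1,3-dipolar cycloaddition of a nitrile sulfide to a carbonyl group. The left side holds two molecules. The nitrile sulfide `[CH:7]#[N+:2][S-:3]` is a chain of three heavy atoms, C7, N2 and S3, with one hydrogen on C7, a formal positive charge on N2 and a formal negative charge on S3. The ketone `CC[C:6](=[O:9])C1CC1` has an ethyl group and a cyclopropyl group on its carbonyl carbon C6, and O9 is its carbonyl oxygen. The right side holds one molecule, `CC[C@@:6]1(C2CC2)[O:9][CH:7]=[N:2][S:3]1`, with a five-membered ring made up of C6, S3, N2, C7 and O9. Two bonds form. C7-O9 is a new bond from the carbon end of the nitrile sulfide to the carbonyl oxygen, and S3-C6 is a new bond from its sulfur end to the carbonyl carbon. O9-C6 drops to a single bond. C7-N2, a triple bond on the left, is drawn as a double bond on the right. Neither pair of atoms comes apart, and the product carries formal charges on neither N2 nor S3. C6, with three neighbours in the ketone, has four in the product, all different, and the drawing gives one configuration at that centre. Throughout this class two molecules become one; for both reaction energies the reactant side's energy is taken off the product side's: a difference between the separate, relaxed molecules of the two sides; energies, geometries and harmonic frequencies alike come from B3LYP-D3(BJ)/def2-SVP, gas phase; each species counts as an ideal gas at 1 atm, 298.15 K. For this step the calculation gives a reaction energy of -30.9 kcal/mol in electronic energy and of -14.1 kcal/mol in free energy: its correction is +16.8 kcal/mol. +14.0 kcal/mol is the entropy term by itself: two freely moving molecules have become one, which trades translation and rotation for vibration; the remaining +2.8 kcal/mol of the correction comes from zero-point energy and thermal enthalpy. Over 22,021 computed steps of every class in which two molecules become one (up to 28 non-hydrogen atoms), the median of the corrections is +18.1 kcal/mol and four in five fall between +16.1 kcal/mol and +19.7 kcal/mol; where no class is known, add 18.1 kcal/mol to the electronic reaction energy and keep a margin of 2.0 kcal/mol. That margin comes from the classes counted, most of them cycloadditions, and does not hold for every class: many steps that join two molecules add only about 15 kcal/mol. Narrowed to this class (63 counted steps) the median correction is +17.1 kcal/mol and four in five fall between +15.7 kcal/mol and +18.1 kcal/mol; this step's own correction lies inside that range. For a further step of the class: add 17.1 kcal/mol to its electronic reaction energy to obtain the one in free energy; margin 1.4 kcal/mol, as far as that range reaches from the median; the margins told here describe the correction's spread, not the reaction energy's accuracy. On this step the coarser rule gives -12.8 kcal/mol against -14.1 kcal/mol computed: 1.3 kcal/mol apart, inside the coarser rule's margin of 2.0 kcal/mol. By the class's median, -30.9 kcal/mol plus 17.1 kcal/mol, the estimate for this step is -13.8 kcal/mol: a gap of 0.3 kcal/mol to the computed -14.1 kcal/mol, inside the class's margin of 1.4 kcal/mol; the nearer estimate is the class's.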